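Bonds to track in `C[C@@]1(C=O)C[C@H:7]2[CH:1]=[CH:3][C@@H:5]1[N:9]=[N:6]2>>C[C@@]1(C=O)C[CH:7]=[CH:1][CH:3]=[CH:5]1.[N:6]#[N:9]`: C7-N6 and N9-C5 have to break.

The step drawn here, read from left to right, is a retro-Diels-Alder loss of dinitrogen from the bicyclic adduct of an azine and an alkene.

The left side is one molecule, `C[C@@]1(C=O)C[C@H:7]2[CH:1]=[CH:3][C@@H:5]1[N:9]=[N:6]2`, a bicycle with C7 and C5 as its bridgeheads. Three two-atom bridges join them. One is C1 and C3, double-bonded to each other, with C1 on C7 and C3 on C5. One is N6 and N9, also double-bonded, with N6 on C7 and N9 on C5. The third is a methylene on C7 and, next to it, a ring carbon on C5 that carries a methyl group and a formyl group. C7 and C5 each hold one hydrogen.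

The right side is two molecules: `C[C@]1(C=O)[CH:5]=[CH:3][CH:1]=[CH:7]C1`, a six-membered carbon ring, and `[N:6]#[N:9]`, dinitrogen. The carbon ring is made of C7, C1, C3, C5 and the two carbons of the third bridge. No pair of atoms gets a bond it lacked on the left. C7-C1 rises to a double bond, C5-C3 rises to a double bond, and C3-C1 drops to a single bond, which gives a diene with C1 and C3 at its centre. N6-N9, drawn double on the left, is the triple bond of dinitrogen on the right.

The energies are electronic, in the gas phase; each reaction energy is taken between the separate, relaxed molecules of the two sides; one set of geometries, optimised at B3LYP-D3(BJ)/def2-SVP, serves both levels.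

The reaction energy of this step is -40.4 kcal/mol at M06-2X/def2-TZVP, -38.4 kcal/mol at ωB97M-V/def2-TZVP; the shift is +2.0 kcal/mol.

In this class, with 538 steps counted, shifts run from +1.8 kcal/mol to +2.5 kcal/mol in eight cases of ten, with a median of +2.1 kcal/mol; this step, one of those counted, lies inside that span.

As to a further step of the class, add 2.1 kcal/mol to the value at M06-2X/def2-TZVP, and the result estimates that step's reaction energy at ωB97M-V/def2-TZVP, give or take 0.4 kcal/mol, as far as that span reaches from the median; the margin tells how well the one level can stand in for the other in this class, not how accurate either is.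

For this step the rule yields -40.4 kcal/mol plus 2.1 kcal/mol, that is -38.3 kcal/mol, against -38.4 kcal/mol at ωB97M-V/def2-TZVP; the two values lie 0.1 kcal/mol apart, inside the margin.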